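`C1CC1[N+:4](=[CH2:3])[O-:2].c1cc([C:1]#[CH:5])co1`

Five atoms make up the ring in which the bonds change: C3, N4 and O2 from one molecule, C1 and C5 from the other. That ring need not be taken on trust, since it can be read off the drawing. The reaction as drawn is `C1CC1[N+:4](=[CH2:3])[O-:2].c1cc([C:1]#[CH:5])co1>>c1cc([C:1]2=[CH:5][O:2][N:4](C3CC3)[CH2:3]2)co1`.

As drawn, from left to right, this step is a 1,3-dipolar cycloaddition of a nitrone to an alkyne.

Check the left side atom by atom. C3 is a methylene carbon, doubly bonded to N4. N4 carries a formal positive charge and a cyclopropyl group. O2 is bonded to N4 and carries a formal negative charge. In the other molecule C1 is triply bonded to C5, C5 carries a hydrogen, and C1 is attached to the furan ring.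

Now the right side. Two bonds form: C3-C1 and O2-C5. C3-N4 drops to a single bond. C1-C5 is drawn triple on the left and double on the right. N4 keeps the cyclopropyl group, C1 keeps the furan ring, and neither N4 nor O2 bears a formal charge on this side.

The drawing ends there. Energies and bond orders come from the calculation, and a sceptic asks for their terms at once. Unless something else is named, an energy here is an electronic energy at B3LYP-D3(BJ)/def2-SVP in the gas phase and a barrier is counted from the complex of the two partners. By bond order is meant the Wiberg bond order in the IAO basis.

The pairs to watch are C3 with C1 and O2 with C5, the atoms that the new bonds join. How far apart do they stand on the climb, and at what energy? Once 2% of the stretch of the path in which the bonds change lies behind, the electronic energy at B3LYP-D3(BJ)/def2-SVP in the gas phase has come to 9.2 kcal/mol above the complex of the two partners; C3-C1 measures 2.71 Å (bond order 0.06), O2-C5 measures 2.43 Å (0.08).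

A claim about the saddle point needs a place on the path. Where does the transition state lie? The transition state is reached at 42% of the stretch of the path in which the bonds change. And how high does it stand? The climb comes out as a 17.9 kcal/mol barrier at B3LYP-D3(BJ)/def2-SVP in the gas phase, in electronic energy, above the complex of the two partners. Beside it stands a 20.4 kcal/mol barrier at ωB97M-V/def2-TZVP//B3LYP-D3(BJ)/def2-SVP in the gas phase, in electronic energy, above the complex of the two partners. How far have the bond changes come there? Judged by how far the bond changes have come at the transition state, 32% on average (under 40% early, over 60% late), the transition state is early; the per cent of the stretch says where it lies on the way, which is another measure.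

The path has a single stage.

Back to C3-C1 and O2-C5, the two bonds named at the outset. What do they measure on the far side of the barrier? Once 99% of the stretch of the path in which the bonds change lies behind, the electronic energy at B3LYP-D3(BJ)/def2-SVP in the gas phase has come to 27.8 kcal/mol below the complex of the two partners; C3-C1 measures 1.57 Å (bond order 0.95), O2-C5 measures 1.43 Å (1.01). From the point at 99% of that stretch the energy has 11.0 kcal/mol yet to fall to the minimum at the product end of the path. For the whole step the calculation gives a -38.8 kcal/mol reaction energy at B3LYP-D3(BJ)/def2-SVP in the gas phase, in electronic energy, between the minima at the two ends of the path.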